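Question: for this one step, how far does the barrier differ from one level of theory to another when the geometries stay as they were found at one level?

The ring in which the bonds change holds six atoms at the saddle point of the step `CS/[CH:7]=[CH:9]/[CH:6]=[CH2:2].CCC[CH:3]=[O:4]>>CCC[C@H:3]1[CH2:2][CH:6]=[CH:9][C@H:7](SC)[O:4]1`: C2, C6, C9, C7, O4 and C3. The shape of this transition state is exo, with the propyl chain as the reference group.

Start from the structures. The diene `[CH2:2]=[CH:6]/[CH:9]=[CH:7]/SC` is a chain of four carbons, C7, C9, C6 and C2, with the methylthio group on C7 and a methylene end at C2. The partner `CCC[CH:3]=[O:4]` is an aldehyde, with its propyl chain on C3 and its oxygen O4 doubly bonded to C3. As drawn, from left to right, this step is a hetero-Diels-Alder reaction of a diene with a heterodienophile. Two bonds form, C2-C3 and C7-O4. C3-O4 drops to a single bond. C2-C6 drops to a single bond. C9-C7 drops to a single bond. C6-C9 rises to a double bond. The product `CCC[C@H:3]1[CH2:2][CH:6]=[CH:9][C@H:7](SC)[O:4]1` is a six-membered ring with O4 as its one oxygen; it carries the propyl chain on C3 and the methylthio group on C7.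

The saddle point and the minima on both sides were optimised at B3LYP-D3(BJ)/def2-SVP, and each other level here is a single point on those geometries. Two things stay open. What does each change of level do to the barrier? And what is the barrier at each level?

Here the level is B3LYP-D3(BJ)/def2-SVP in the gas phase, energies are told in electronic energy and a barrier is measured from the separated molecules, save where something else is named. The shifts come ahead of the barriers, beginning with the first single-point level. In electronic energy in the gas phase, the change from B3LYP-D3(BJ)/def2-SVP to PBE0-D3(BJ)/def2-TZVP//B3LYP-D3(BJ)/def2-SVP moves the barrier, counted from the separated molecules, by 0.5 kcal/mol: the two values count as about the same. Then comes the second single-point level. In electronic energy in the gas phase, the change from B3LYP-D3(BJ)/def2-SVP to ωB97X-D/def2-SVP//B3LYP-D3(BJ)/def2-SVP raises the barrier, counted from the separated molecules, by 3.7 kcal/mol.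

With both shifts told, how high is the barrier itself, level by level? With the saddle point and the minima on both sides kept as optimised at B3LYP-D3(BJ)/def2-SVP, the barrier in electronic energy above the separated molecules in the gas phase comes to 18.5 kcal/mol at B3LYP-D3(BJ)/def2-SVP, 19.0 kcal/mol at PBE0-D3(BJ)/def2-TZVP and 22.2 kcal/mol at ωB97X-D/def2-SVP.

Now the reaction energies, from the separated reactants to the product, in the same order of levels. The calculation gives a reaction energy that comes to -28.5 kcal/mol in electronic energy between the separate, relaxed molecules of the two sides at B3LYP-D3(BJ)/def2-SVP in the gas phase. Next comes a reaction energy that comes to -30.8 kcal/mol in electronic energy between the separate, relaxed molecules of the two sides at PBE0-D3(BJ)/def2-TZVP//B3LYP-D3(BJ)/def2-SVP in the gas phase. The last of the three is a reaction energy that comes to -33.9 kcal/mol in electronic energy between the separate, relaxed molecules of the two sides at ωB97X-D/def2-SVP//B3LYP-D3(BJ)/def2-SVP in the gas phase.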